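We have one molecule on the board, `CCC/[CH:7]=[CH:9]\[CH2:8][O:6][CH:2]=[CH2:3]`, and two ways out of it. Let us walk round the atoms. From the vinyl end, C3 is double-bonded to C2, C2 carries O6, O6 is tied to the methylene carbon C8, C8 is joined to C9, and C9 is double-bonded to C7, which bears the propyl chain. Count them and we have a chain of six atoms with C3 and C7 at its ends. Join those ends and the reacting atoms form a ring of six atoms at the transition state. Written out for the chair path, the change is `CCC/[CH:7]=[CH:9]\[CH2:8][O:6][CH:2]=[CH2:3]>>CCC[C@H:7]([CH2:3][CH:2]=[O:6])[CH:9]=[CH2:8]`.

What has to happen? C3-C7 forms and O6-C8 breaks. C2-O6 rises to a double bond, C8-C9 rises to a double bond, C3-C2 drops to a single bond and C9-C7 drops to a single bond. That list stands for both paths, and the bonds give us no fork. What differs is the shape of the transition state, chair for one and boat for the other. The chair path is drawn ending in `C=C[C@@H](CC=O)CCC` and the boat path in `C=C[C@H](CC=O)CCC`, but these are mirror images, and from this achiral reactant each path gives both.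

We have three things to ask, then. How high is each barrier, counted from the reactant the paths share? Does the product side tell the paths apart? And inside each ring of six atoms, how do the forming bond and the breaking bond stand against each other?

Let us fix our language for the bonds. The bond orders are of Wiberg's kind, in the IAO basis and the charges are IAO charges, at B3LYP-D3(BJ)/def2-SVP. Where does each saddle point stand between reactant and product? In the calculation, the transition state is central in both paths.

Now the heights, with the convention for every energy we write up: the level is ωB97M-V/def2-TZVP//B3LYP-D3(BJ)/def2-SVP in the gas phase and the energies are given in electronic energy, unless something else is named; a barrier is counted from the reactant at its lowest located minimum. Here are the two saddle points side by side: from the chair path to the boat path the barrier in electronic energy above the reactant at its lowest located minimum at ωB97M-V/def2-TZVP//B3LYP-D3(BJ)/def2-SVP in the gas phase goes up by 5.3 kcal/mol, from 34.0 kcal/mol to 39.3 kcal/mol. On the verdict, the chair path is favoured over the boat path, of the paths computed.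

And the product side? The two products are drawn alike apart from C7. For their reaction energies, the reaction energy in electronic energy between the separate, relaxed molecules of the two sides at ωB97M-V/def2-TZVP//B3LYP-D3(BJ)/def2-SVP in the gas phase on the chair path, -16.5 kcal/mol, and that on the boat path, -16.5 kcal/mol, are about the same.

What sets the two saddle points apart? We ask how evenly the bonds move on each path. The synchronicity at the chair transition state, 0.71, is larger than that at the boat transition state, 0.62. Which of the two bonds has come further? Take the chair saddle point: at the chair transition state, C3-C7 is less advanced than O6-C8. Turn to the boat saddle point: at the boat transition state, O6-C8 is further along than C3-C7.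

Now the overall progress and the charges, path against path: the two paths are about the same in the mean share of their change in bond order that the two forming and breaking bonds have made, the charge on C3, the charge on O6, the charge on C8 and the charge on C7, all at the transition state.

The geometries come with barriers of their own: the barrier in electronic energy above the reactant at its lowest located minimum at B3LYP-D3(BJ)/def2-SVP in the gas phase on the chair path, 29.0 kcal/mol, is lower than that on the boat path, 33.2 kcal/mol.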